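The bonds to be made and broken are named by the atom labels of the reaction `C[C:7]#[N+:2][CH-:4][C:9](C(F)F)=[CH2:1]>>C[C:7]1=[N:2][CH:4]=[C:9](C(F)F)[CH2:1]1`. The step drawn here, read from left to right, is a 1,5-electrocyclisation of a C-vinyl nitrile ylide. C7-C1 is the one bond to be made, and no bond is broken outright: every other change is a change of order within a chain that stays connected. The reactant is an open chain of five heavy atoms in the sequence C7, N2, C4, C9 and C1. C7 carries a methyl group and is triply bonded to N2. N2 bears a formal positive charge and has a single bond to C4. C4 bears one hydrogen and a formal negative charge, and it has a single bond to C9. C9 carries a difluoromethyl group and is doubly bonded to C1, the methylene end of the vinyl unit. C4 is thus the ylide carbon that carries this vinyl unit through C9. The two termini of the chain are C7 and C1, and these are the atoms that the new bond joins. Three bonds of the chain change their order as drawn. C7-N2 goes from a triple bond to a double bond. C4-C9 rises to a double bond. C9-C1 drops to a single bond. In the product the new C7-C1 bond closes a five-membered ring of one nitrogen and four carbons; both formal charges are gone, C7 keeps its methyl group, C9 keeps its difluoromethyl group, and C1 is a ring methylene. Geometries from B3LYP-D3(BJ)/def2-SVP; on them electronic energies in the gas phase, barriers from the reactant at its lowest located minimum. At B3LYP/def2-SVP this step's barrier is 14.4 kcal/mol, at B3LYP-D3(BJ)/def2-SVP 13.6 kcal/mol: a move by -0.8 kcal/mol. The class's own record, 66 steps computed alike: a median move of -0.8 kcal/mol, eight of ten from -1.5 kcal/mol to -0.2 kcal/mol: this step lies inside that span. In eight of ten or more of these steps the class's median, added to the barrier at B3LYP/def2-SVP, gave the barrier at B3LYP-D3(BJ)/def2-SVP to within 0.7 kcal/mol: on a next step of the class computed alike allow for that much. For this step too the sum came within the allowance: 13.6 kcal/mol, 0.0 kcal/mol from its barrier at B3LYP-D3(BJ)/def2-SVP; without the median added the miss is 0.8 kcal/mol; this step is itself among the 66 steps counted.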